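How far along its path does the saddle point of this step lie, how does that go with the reaction energy, and where does the step stand among the steps of its class?

Begin at the reactant end of the path, before any bond has started to change. The reaction as drawn is `Fc1ccc(/[CH:3]=[S+:1]/[O-:2])cc1.CS[CH:9]=[CH2:7]>>CS[C@@H:9]1[C@@H:3](c2ccc(F)cc2)[S:1][O:2][CH2:7]1`. The step drawn here, read from left to right, is a 1,3-dipolar cycloaddition of a sulfine (a thiocarbonyl oxide) to an alkene.

The sulfine is `Fc1ccc(/[CH:3]=[S+:1]/[O-:2])cc1`. Its three-atom unit runs from C3 through S1 to O2. C3 is drawn with a double bond to S1, S1 carries a formal positive charge, and O2, joined to S1 by a single bond, carries a formal negative charge. C3 bears one hydrogen and a para-fluorophenyl group, attached through the ring carbon opposite the fluorine. S1 and O2 bear no further group.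

The alkene is `CS[CH:9]=[CH2:7]`. Its double bond joins C9 and C7. C9 bears one hydrogen and a methylsulfanyl group, which places a sulfur atom directly on this reacting carbon. C7 is a methylene end with two hydrogens and no other group.

Two bonds form in this step. C3-C9 joins the carbon end of the sulfine to the alkene carbon that bears the methylsulfanyl group. O2-C7 joins the oxygen end of the sulfine to the methylene end of the alkene. In the same step, C3-S1 drops to a single bond, and C9-C7 drops to a single bond.

At the saddle point the reacting atoms form a ring of five atoms, and the shape is exo.

The product is `CS[C@@H:9]1[C@@H:3](c2ccc(F)cc2)[S:1][O:2][CH2:7]1`. Its ring runs through C3, S1, O2, C7 and C9 in that order, and C9 is bonded back to C3. The formal charges on S1 and O2 are gone in this structure. C3 now carries the para-fluorophenyl group and one hydrogen, and the neighbouring C9 carries the methylsulfanyl group and one hydrogen. Both C3 and C9 are drawn as stereocentres. C7 is a methylene group between O2 and C9.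

Counted from the complex of the two partners, the energies are electronic, at B3LYP-D3(BJ)/def2-SVP in the gas phase; how far a bond has come is measured by the share made of its change in Wiberg bond order from end to end of the path. The barrier comes to 20.2 kcal/mol, the reaction energy to -27.9 kcal/mol. At the saddle point C3-C9 measures 2.31 Å (bond order 0.34) and O2-C7 measures 1.99 Å (bond order 0.42). On the mean the two forming bonds have come 39% of their way at the saddle point; the 299 steps of its class computed alike show a median of 37%, eight of ten between 33% and 39%: this step lies at the upper edge of that span, within a point of its end. These steps split at their median reaction energy, -30.6 kcal/mol: the more downhill half has its saddle points at a median of 36%, the other half at 38%: in this class the bonds have come less far at the saddle points of the more downhill steps; this step is of the less downhill half. Over 87 classes computed alike the classes' saddle points lie at a median of 27% in the most downhill third of the classes, by their median reaction energies (-107.9 kcal/mol to -31.5 kcal/mol), of 39% in the middle third and of 51% in the third at the uphill end (-9.5 kcal/mol to +39.7 kcal/mol); this step's class, at -30.6 kcal/mol, stands in the middle third; for related steps textbooks know this direction, the more downhill the earlier the saddle point, as the Hammond postulate. Within 4 points of the median of this step's class: there lie eight of ten or more of its steps, and so much a next step of the class has to allow for; less far the more downhill that next step is. The def2-SVP basis is too small for the bonds of oxidised sulfur. On the same geometries the more reliable ωB97M-V/def2-TZVP gives this step a barrier of 28.0 kcal/mol. At ωB97M-V/def2-TZVP the median reaction energy for this step's class would be about -27 kcal/mol in place of -30.6 kcal/mol.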